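How far along its path does the saddle point of this step lie, and where does that stand among steps of its kind?

Let us start at the reactant end of the path, before any bond has started to change, and write the whole step down as drawn: `COC(=O)[C:7]1=[C:6](c2ccc([N+](=O)[O-])cc2)[CH2:5][N:1]=[N:3][CH2:2]1>>COC(=O)[C:7]([C:6](c1ccc([N+](=O)[O-])cc1)=[CH2:5])=[CH2:2].[N:1]#[N:3]`. As drawn, from left to right, this step is a retro-Diels-Alder loss of dinitrogen from a 3,6-dihydropyridazine to a diene.

Now take the reactant, `COC(=O)[C:7]1=[C:6](c2ccc([N+](=O)[O-])cc2)[CH2:5][N:1]=[N:3][CH2:2]1`, atom by atom. The ring that holds the two nitrogens has six members, and walking round it you meet C7, C6, C5, N1, N3 and C2, and then C7 again. C7 and C6 are joined by a carbon-carbon double bond, and N1 and N3 by a nitrogen-nitrogen double bond. C5 and C2 are methylene carbons, each with two hydrogens. C5 links C6 to N1, and C2 links C7 to N3.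

Next, the groups. C7 carries the methyl ester group, attached through its carbonyl carbon. C6 carries a phenyl ring with a nitro group at the para position. Neither C6 nor C7 has a hydrogen, and the two ends of the ring's carbon-carbon double bond bear different groups. C5 stands next to the carbon with the nitrophenyl group, and C2 stands next to the carbon with the ester group. N1 and N3 carry no substituent at all.

Now the changes, read off the two sides of the reaction. Two bonds break, C5-N1 and C2-N3, and the two nitrogens leave as one molecule, `[N:1]#[N:3]`. N3-N1, a double bond in the ring, rises to a triple bond. C5-C6 rises to a double bond, C7-C2 rises to a double bond, and C6-C7 drops to a single bond. No pair of atoms ends up bonded that was unbonded in the reactant. What remains is `[CH2:2]=[C:7]([C:6](=[CH2:5])c1ccc([N+](=O)[O-])cc1)C(=O)OC`, an open chain of four carbons running C5, C6, C7, C2, with methylene ends at C5 and C2. The nitrophenyl group stays on C6 and the ester group stays on C7.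

A bond's progress is the share made of its change in Wiberg bond order from end to end of the path; the energies, electronic, in the gas phase, at B3LYP-D3(BJ)/def2-SVP, count from the minimum at the reactant end of the path. The step has a barrier of 9.8 kcal/mol and a reaction energy of -32.3 kcal/mol. The saddle point in numbers: C5-N1 1.96 Å (bond order 0.51) and C2-N3 1.72 Å (bond order 0.65). There the two breaking bonds have come 39% of their way on the mean; in its class, 274 steps computed alike, the median is 38% and eight of ten lie between 35% and 41%: this step lies inside that span. Halved at the median of their reaction energies, -31.5 kcal/mol, these steps show a median of 38% at the saddle points of the more downhill half and of 39% in the other half: within a point of each other: in this class the two halves do not part; this step is of the more downhill half. Three classes computed alike, in the order of their median reaction energies, each with that median and with the median of how far the bonds have come at its saddle points: this step's class, 274 steps: -31.5 kcal/mol, 38%; a 1,3-dipolar cycloaddition of a diazo compound to an alkene, 657 steps: -23.3 kcal/mol, 34%; a loss of carbon monoxide from a pyrrole-2,3-dione to an imidoylketene, 49 steps: +39.7 kcal/mol, 75%. Within 3 points of the median of this step's class: there lie eight of ten or more of its steps, and so much a next step of the class has to allow for. This step's reaction energy is better taken from ωB97M-V/def2-TZVP, which on the same geometries gives -37.8 kcal/mol. At ωB97M-V/def2-TZVP the median reaction energy for this step's class would be about -36 kcal/mol in place of -31.5 kcal/mol. At ωB97M-V/def2-TZVP the median reaction energy for the 1,3-dipolar cycloaddition of a diazo compound to an alkene would be about -31 kcal/mol in place of -23.3 kcal/mol. At ωB97M-V/def2-TZVP the median reaction energy for the loss of carbon monoxide from a pyrrole-2,3-dione to an imidoylketene would be about +31 kcal/mol in place of +39.7 kcal/mol.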